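Start with the drawing, and look at what sits on the reacting atoms in `CCC[C@@H]1C[C@@H:3]2[CH:5]=[CH:6][C@H:8]1[N:4]=[N:2]2>>CCC[C@@H]1C[CH:3]=[CH:5][CH:6]=[CH:8]1.[N:2]#[N:4]`. C3 carries N2, and its other neighbours are C5 and a ring methylene. C8 carries N4, and its other neighbours are C6 and the ring carbon that bears the propyl group. C5 and C6 share the ring's carbon-carbon double bond, and N2 and N4 share a double bond of their own. The step drawn here, read from left to right, is a retro-Diels-Alder loss of dinitrogen from the bicyclic adduct of an azine and an alkene. Two bonds break, C3-N2 and N4-C8. As drawn, C3-C5 and C8-C6 each rise to a double bond, C6-C5 drops to a single bond, and N2 and N4 leave as dinitrogen, joined by a triple bond.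

What should you expect from these structures alone? The forecaster reasoned that six electrons would move in a closed loop, so the path should run in one stage with no intermediate. The forecaster judged that a step releasing dinitrogen would be strongly exothermic, so the transition state should be early and should resemble the reactant. The forecaster expected the growing diene conjugation to assist the departure of the nitrogen, and that help should ease the barrier. The forecaster reasoned that the propyl side would stabilise partial radical or cationic character at C8, so N4-C8 should lengthen ahead of C3-N2.

Now to the calculation. For the numbers, what follows is electronic energy at B3LYP-D3(BJ)/def2-SVP in the gas phase, with each barrier counted from the minimum at the reactant end of the path, wherever nothing else is named. In the same way, the bond orders are of Wiberg's kind, in the IAO basis and the charges are IAO charges. Put your eye on C3-N2 and N4-C8 as you walk the path from the reactant end. 1% of the way along the stretch of the path in which the bonds change, the electronic energy at B3LYP-D3(BJ)/def2-SVP in the gas phase lies 1.1 kcal/mol above the minimum at the reactant end of the path; C3-N2 measures 1.57 Å (bond order 0.87), N4-C8 measures 1.58 Å (0.87).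

Where does the transition state lie? The transition state lies at 25% of the stretch of the path in which the bonds change. The blind forecast that the transition state would be early holds: the two breaking bonds have made 36% of their change in bond order at the transition state, on average: by that measure (under 40% early, over 60% late) it is early; where it lies on the way, in per cent of the stretch, is another measure.

Do the two bonds change together or one after the other? The blind forecast that N4-C8 would change before C3-N2 along the path does not hold: along the path C3-N2 and N4-C8 change together. C3-N2 and N4-C8 are about equally far along at the transition state.

How many stages does the path run in? The blind forecast that the path would run in one stage holds: the path runs in one stage.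

How high is the climb? The calculation gives a barrier of 10.1 kcal/mol above the minimum at the reactant end of the path, in electronic energy at ωB97M-V/def2-TZVP//B3LYP-D3(BJ)/def2-SVP in the gas phase. Beside it stands a barrier of 6.7 kcal/mol above the minimum at the reactant end of the path, in electronic energy at B3LYP-D3(BJ)/def2-SVP in the gas phase. The blind forecast of 22.0 kcal/mol for the barrier in electronic energy above the minimum at the reactant end of the path at B3LYP-D3(BJ)/def2-SVP in the gas phase turned out 15.3 kcal/mol too high.

Now walk on past the transition state and look again at C3-N2 and N4-C8. 99% of the way along the stretch of the path in which the bonds change, the electronic energy at B3LYP-D3(BJ)/def2-SVP in the gas phase lies 24.2 kcal/mol below the minimum at the reactant end of the path; C3-N2 measures 2.56 Å (bond order 0.05), N4-C8 measures 2.49 Å (0.05). The point at 99% of that stretch is not the path's end: its energy stands 12.3 kcal/mol above the minimum at the product end of the path. The step has a -36.5 kcal/mol reaction energy between the minima at the two ends of the path, in electronic energy at B3LYP-D3(BJ)/def2-SVP in the gas phase.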